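Two carbonyl groups stand next to the reacting atoms in `COC(=O)C[N+:2](=[CH2:7])[O-:8].O=C(C(F)(F)F)[CH:9]=[CH2:3]>>COC(=O)C[N:2]1[CH2:7][CH2:3][C@@H:9](C(=O)C(F)(F)F)[O:8]1`. In the left-hand molecule a methyl ester hangs from a methylene group, and that methylene is bonded to N2. N2 carries the formal plus charge. It has a double bond to C7, a bare methylene end, and a single bond to O8, which carries the formal minus charge. That makes the molecule a nitrone, with C7, N2 and O8 as its three-atom unit. In the right-hand molecule C9 bears one hydrogen and a ketone whose other side is a trifluoromethyl group. C3 is the bare methylene at the other end of the double bond.

Now walk the atoms across to the product. Each molecule offers two ends: C7 and O8 on one side, C3 and C9 on the other. The drawing pairs them so that the two methylene ends join and the oxygen lands on the carbon that holds the ketone. C7-C3 forms as a new bond, and O8-C9 forms as a new bond. In the same step C7-N2 drops to a single bond, and C3-C9 drops to a single bond. The link between the nitrogen and the oxygen stays a single bond as drawn, and no formal charge remains on either atom. Going round the product from N2, the ring runs through C7, C3, C9 and O8 and back to N2, so it has five members. C9 is now a stereocentre, drawn with one defined configuration. The ester, the ketone and the trifluoromethyl group come through as they went in, with the ester outside the ring on its methylene and the ketone on C9. The saddle point for this step has the shape exo, with the ketone's carbonyl group s-cis to the C3-C9 double bond.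

Each number in a solvent rests on single points at the gas-phase geometries, in electronic energy at B3LYP-D3(BJ)/def2-SVP, and is set against the gas phase; the barrier is counted from the complex of the two partners; up to 0.5 kcal/mol counts as about the same. The calculation gives the step a barrier of 9.4 kcal/mol in the gas phase. The conductor-like model lowers the barrier by 1.6 kcal/mol in acetonitrile and lowers it by 0.8 kcal/mol in toluene. SMD lowers the barrier by 2.2 kcal/mol in acetonitrile and lowers it by 1.2 kcal/mol in toluene. For acetonitrile SMD leaves the barrier 0.6 kcal/mol below the conductor-like model's, the larger of the two gaps between the models. The charges are IAO charges. As drawn, the labelled atoms are N2, C7 and O8 of the nitrone and C3 and C9 of the ketone's double bond: C7-C3 and O8-C9 form, while C7-N2 and C3-C9 drop to single bonds. The labelled atoms bear 0.13 e less charge, whatever its sign, at the transition state than at the reactant end of the path. Of every 100 steps computed alike whose labelled atoms bear over 0.10 e less charge, signs aside, at the transition state, acetonitrile in the conductor-like model lowers the barrier in 31, leaves it about the same in 37 and raises it in 32: this step is one of the 31 with the lower barrier; in SMD acetonitrile lowers this step's barrier.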